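`CCC/[C:8](=[N:6]\C)[C:4](C)=[N+:9]=[N-:2]`

N6-N2 is the bond that has to be made, and the bonds whose order has to change are C8-C4, N6-C8, C4-N9 and N9-N2, all of them in this labelled drawing: `CCC/[C:8](=[N:6]\C)[C:4](C)=[N+:9]=[N-:2]>>CCC[c:8]1[n:6](C)[n:2][n:9][c:4]1C`. As drawn, from left to right, this step is a ring closure of an alpha-diazoimine to a 1,2,3-triazole.

The reactant, `CCC/[C:8](=[N:6]\C)[C:4](C)=[N+:9]=[N-:2]`, is an open chain. N6 is the imine nitrogen, double-bonded to C8, and C8 is joined by a single bond to C4. C4 carries the diazo unit: it is double-bonded to N9, and N9 is double-bonded to N2. As drawn, N9 bears a formal positive charge and N2 a formal negative charge, on neighbouring atoms, and the molecule as a whole is neutral. The chain has three small groups on it: a methyl group on N6, a propyl group on C8 and a methyl group on C4. N2 at one end has no group on it at all. Counting along the chain from N6 through C8, C4 and N9 to N2 gives five atoms, so joining the two ends closes a five-membered ring.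

One bond forms, N6-N2, and the drawing shows none that breaks. N6-C8 and C4-N9 drop to single bonds, and C8-C4 rises to a double bond. The product, `CCC[c:8]1[c:4](C)[n:9][n:2][n:6]1C`, is a ring of two carbons and three adjacent nitrogens with no formal charges left. N6 now bears three bonds to N2, C8 and its methyl group, and the propyl group on C8 and the methyl group on C4 stand on the ring.

Counted from the reactant at its lowest located minimum: electronic energies, gas phase, geometries from B3LYP-D3(BJ)/def2-SVP throughout. This step's barrier reads 8.2 kcal/mol at B3LYP/def2-SVP and 7.9 kcal/mol at B3LYP-D3(BJ)/def2-SVP, a move by -0.3 kcal/mol. Over 65 steps of the class, computed alike, that change has a median of -0.6 kcal/mol; its middle eight tenths run from -1.0 kcal/mol to +0.2 kcal/mol: this step lies inside that span. Add the class's median to a barrier at B3LYP/def2-SVP: in eight of ten or more of these steps the sum lay within 0.8 kcal/mol of the barrier at B3LYP-D3(BJ)/def2-SVP; on a next step of the class allow for as much. This step's own sum, 7.6 kcal/mol, misses its barrier at B3LYP-D3(BJ)/def2-SVP by 0.3 kcal/mol: within the allowance; without the median added the miss is 0.3 kcal/mol; this step is itself among the 65 steps counted.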